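Student: When someone quotes the barrier of this cycloaddition, which number do they mean?

Tutor: Let us begin with the drawn structures. The nitrone `C=CC[N+:4](=[CH2:8])[O-:6]` has a methylene end, C8, doubly bonded to the positively charged N4, which also bears the negatively charged O6 and an allyl group. The enal `C/[CH:5]=[CH:3]/C=O` has a carbon-carbon double bond between C3, which carries the formyl group, and C5, which carries a methyl group. In the product `C=CC[N:4]1[CH2:8][C@H:3](C=O)[C@@H:5](C)[O:6]1` C8-C3 is a new bond and O6-C5 is a new bond, so a ring of five atoms closes.

The forecaster reasoned that two pi bonds are exchanged for two sigma bonds, which should release a great deal of energy. It thought that the lost conjugation of the enal would take something away from that release. For the climb, the forecaster argued that both bonds would form in one step. It reasoned that a nitrone carbon bearing only hydrogens should react readily, and that the formyl group should help the alkene. The methyl group on C5 was expected to hold back the attack there slightly.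

Now a convention is needed: barriers are counted from the separated molecules; unless something else is named they are given in electronic energy, in the gas phase, at ωB97M-V/def2-TZVP//B3LYP-D3(BJ)/def2-SVP. In that convention the saddle point, whose reacting atoms make a ring of five, exo and with the formyl group s-trans to the enal's reacting double bond, stands for a barrier of 9.0 kcal/mol in electronic energy above the separated molecules at ωB97M-V/def2-TZVP//B3LYP-D3(BJ)/def2-SVP in the gas phase. On this number, the blind forecast of 13.0 kcal/mol for the barrier in electronic energy above the separated molecules at ωB97M-V/def2-TZVP//B3LYP-D3(BJ)/def2-SVP in the gas phase was 4.0 kcal/mol too high. Across the whole step the calculation finds a reaction energy in electronic energy between the separate, relaxed molecules of the two sides at ωB97M-V/def2-TZVP//B3LYP-D3(BJ)/def2-SVP in the gas phase that comes to -32.3 kcal/mol. The blind forecast of -37.0 kcal/mol for the reaction energy in electronic energy between the separate, relaxed molecules of the two sides at ωB97M-V/def2-TZVP//B3LYP-D3(BJ)/def2-SVP in the gas phase was 4.7 kcal/mol too low.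

Next, the kind of energy. Zero-point energy is the vibrational energy that a molecule keeps even in its lowest vibrational state. With it included one gets a barrier of 10.8 kcal/mol in electronic energy with zero-point energy above the separated molecules at ωB97M-V/def2-TZVP//B3LYP-D3(BJ)/def2-SVP in the gas phase. The next kind is a barrier of 10.0 kcal/mol in enthalpy above the separated molecules at ωB97M-V/def2-TZVP//B3LYP-D3(BJ)/def2-SVP in the gas phase. Then comes a barrier of 23.7 kcal/mol in free energy (harmonic, 1 atm) above the separated molecules at ωB97M-V/def2-TZVP//B3LYP-D3(BJ)/def2-SVP in the gas phase. Treating the low modes differently leads to a barrier of 24.2 kcal/mol in free energy (low modes after Grimme, 1 atm) above the separated molecules at ωB97M-V/def2-TZVP//B3LYP-D3(BJ)/def2-SVP in the gas phase. Changing the standard state of the harmonic value yields a barrier of 21.8 kcal/mol in free energy (harmonic, 1 M) above the separated molecules at ωB97M-V/def2-TZVP//B3LYP-D3(BJ)/def2-SVP in the gas phase.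

Then the level of theory: with the saddle point and the minima on both sides kept as optimised at B3LYP-D3(BJ)/def2-SVP, the barrier in electronic energy above the separated molecules in the gas phase comes to 4.7 kcal/mol at B3LYP-D3(BJ)/def2-SVP, 4.0 kcal/mol at B3LYP-D3(BJ)/6-31G(d), 6.5 kcal/mol at ωB97X-D/def2-SVP and 9.0 kcal/mol at ωB97M-V/def2-TZVP. Against the level of the geometry itself, going from B3LYP-D3(BJ)/def2-SVP to B3LYP-D3(BJ)/6-31G(d)//B3LYP-D3(BJ)/def2-SVP, in electronic energy in the gas phase, moves the barrier, counted from the separated molecules, by 0.7 kcal/mol, which counts as about the same. Likewise, going from B3LYP-D3(BJ)/def2-SVP to ωB97X-D/def2-SVP//B3LYP-D3(BJ)/def2-SVP, in electronic energy in the gas phase, raises the barrier, counted from the separated molecules, by 1.8 kcal/mol.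

The surrounding medium remains. For toluene, going from the gas phase to a conductor-like polarizable continuum model of toluene at B3LYP-D3(BJ)/def2-SVP, in electronic energy, raises the barrier, counted from the separated molecules, by 1.3 kcal/mol, and going from the gas phase to the SMD (solvation model based on density) continuum model of toluene at B3LYP-D3(BJ)/def2-SVP, in electronic energy, raises the barrier, counted from the separated molecules, by 1.4 kcal/mol. For acetonitrile, going from the gas phase to a conductor-like polarizable continuum model of acetonitrile at B3LYP-D3(BJ)/def2-SVP, in electronic energy, raises the barrier, counted from the separated molecules, by 2.7 kcal/mol, and going from the gas phase to the SMD (solvation model based on density) continuum model of acetonitrile at B3LYP-D3(BJ)/def2-SVP, in electronic energy, raises the barrier, counted from the separated molecules, by 2.0 kcal/mol.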